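Take the reaction as drawn, `COC[CH2:9][OH:1].CCC/[CH:4]=[N:5]/C>>COC[CH:9]=[O:1].CCC[CH2:4][NH:5]C`, and look at the groups on its reacting atoms. As drawn, from left to right, this step is an uncatalysed transfer of two hydrogens from an alcohol to an imine. What does the alcohol `COC[CH2:9][OH:1]` bring? Its carbon C9 bears the hydroxyl oxygen O1, which carries H1, and C9 also bears H9, one further hydrogen and a methoxymethyl group. And the imine `CCC/[CH:4]=[N:5]/C`? Its double bond joins C4 to N5; C4 bears a propyl chain and one hydrogen, and N5 bears a methyl group. Which bonds change, then? You can read them off by following each named hydrogen. H9 starts on C9 and ends on C4: H9-C9 breaks and H9-C4 forms. H1 starts on O1 and ends on N5: O1-H1 breaks and H1-N5 forms. What is new in the products? C9-O1 rises to a double bond, and `COC[CH:9]=[O:1]` is an aldehyde. C4-N5 drops to a single bond, and `CCC[CH2:4][NH:5]C` is a secondary amine, with H9 new on C4 and H1 new on N5. The geometries come from B3LYP-D3(BJ)/def2-SVP; the barriers, electronic energies in the gas phase, count from the separated molecules. Between B3LYP/def2-SVP and B3LYP-D3(BJ)/def2-SVP this step's barrier moves by -6.4 kcal/mol: from 26.4 kcal/mol to 20.0 kcal/mol. In its class the 188 steps computed alike have a median move of -6.4 kcal/mol; between -7.8 kcal/mol and -5.1 kcal/mol fall eight of ten moves: this step lies inside that span. For a next step of this class computed alike, add the class's median to its barrier at B3LYP/def2-SVP and allow 1.4 kcal/mol either way for the barrier at B3LYP-D3(BJ)/def2-SVP: it held in eight of ten or more of these steps. Left as it stands, this step's 26.4 kcal/mol at B3LYP/def2-SVP lies 6.4 kcal/mol from its barrier at B3LYP-D3(BJ)/def2-SVP; the sum comes to 20.0 kcal/mol with the median, 0.0 kcal/mol away: within the allowance. This step is one of the 188 steps counted. On the same geometries the more reliable ωB97M-V/def2-TZVP gives this step a barrier of 29.7 kcal/mol.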